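In `COC(=O)[c:4]1[n:1][n:5][cH:8][n:3][n:2]1.C[Si](C)(C)[C:10]#[CH:11]>>COC(=O)[C@:4]12[N:1]=[N:5][C@H:8]([N:3]=[N:2]1)[C:10]([Si](C)(C)C)=[CH:11]2`, the bonds that have to be made are C4-C11 and C8-C10. The step drawn here, read from left to right, is a Diels-Alder reaction of an azine with an alkyne. The azine `COC(=O)[c:4]1[n:1][n:5][cH:8][n:3][n:2]1` is a six-membered ring of four nitrogens and two carbons, with a methyl ester group on one ring carbon and a hydrogen on the other. The alkyne `[CH:11]#[C:10][Si](C)(C)C` has a trimethylsilyl group at one end and a hydrogen at the other. In the labels, C4 is the ring carbon with the ester group and C8 the ring carbon with the hydrogen, while C10 is the alkyne carbon with the silicon and C11 the alkyne carbon with the hydrogen. The ring nitrogens come in two adjacent pairs, N1 with N5 and N2 with N3, and each pair spans C4 and C8. The drawing marks no bond as broken outright. As drawn, N1-N5 and N2-N3 each rise to a double bond, and C4-N1, C4-N2, N3-C8 and N5-C8 each drop to a single bond. C11-C10, a triple bond in the alkyne, is drawn as a double bond in the product `COC(=O)[C@:4]12[CH:11]=[C:10]([Si](C)(C)C)[C@H:8]([N:5]=[N:1]1)[N:3]=[N:2]2`. Each of C4 and C8 changes from a ring carbon with three neighbours to a carbon with four. The product is bicyclic, with C4 and C8 as bridgeheads linked by three two-atom bridges: N1-N5, N2-N3 and C11-C10. No structure was relaxed in a solvent model: each such model acts on the gas-phase geometries as they are; the level is B3LYP-D3(BJ)/def2-SVP throughout, and the kind of energy is electronic; a barrier is counted from the separated molecules. This step's barrier is 11.0 kcal/mol in a conductor-like polarizable continuum model of acetonitrile and 13.0 kcal/mol in the SMD (solvation model based on density) continuum model of acetonitrile, a shift of +2.0 kcal/mol with the change of model. Looking at all 57 counted steps of this class, the shifts centre on a median of +2.0 kcal/mol, with eight of ten inside +1.4 kcal/mol to +2.5 kcal/mol; this step, itself counted, lies within that span. As for a further step of this class, add 2.0 kcal/mol to its barrier in the conductor-like model of acetonitrile to estimate the one in the SMD model of acetonitrile; that estimate has a margin of 0.6 kcal/mol, the span's greatest distance from the median; the margin tells how well the one model's barrier can stand in for the other's, nothing on either model's accuracy. For the step at hand, 11.0 kcal/mol plus 2.0 kcal/mol gives 13.0 kcal/mol, the very value computed in the SMD model of acetonitrile, to the tenth; without the 2.0 kcal/mol of the rule the gap is 2.0 kcal/mol.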